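In `N[C:11](=O)[O:9]O.C/[CH:3]=[CH:6]/C>>C[C@H:3]([C:11](N)=O)[C@H:6](C)[O:9]O`, C3-C11 forms, C6-O9 forms and C11-O9 breaks. In `[H]/[N:8]=[C:12](O)\[C:4](O)=[CH:7]\O>>O[C@@H:7]1[NH:8][C:12](O)=[C:4]1O`, C7-N8 forms and nothing breaks outright. I will call them the first reaction and the second reaction, in that order, and read each one off its scheme.

Start with the left side of the first reaction. One partner is `N[C:11](=O)[O:9]O`: a carbonyl carbon, C11, that carries an amino group, a doubly bonded oxygen and a peroxy chain. O9 is the oxygen bound to C11; O9 also holds a hydroxyl oxygen, which puts an oxygen-oxygen link at the end of the molecule. The other partner is `C/[CH:3]=[CH:6]/C`, a plain alkene of four carbons. C3 and C6 share the double bond, each bears one methyl group and one hydrogen, and the two methyl groups are drawn trans.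

The bond C11-O9 breaks, and the two fragments end up on the alkene carbons: the carbonyl carbon C11 on C3, the oxygen O9 on C6. C6-C3 drops to a single bond. The product `C[C@H:3]([C:11](N)=O)[C@H:6](C)[O:9]O` is an open chain. C3 now holds a methyl group, a hydrogen and the amide group built on C11, with the amino group and the carbonyl oxygen still on C11. C6 holds a methyl group, a hydrogen and O9, and O9 still carries its hydroxyl oxygen. The oxygen-oxygen link therefore comes through intact, and the molecule ends as a hydroperoxide. What is there at the end that was absent at the start is a primary amide, a hydroperoxide and two stereocentres, C3 and C6, drawn with defined configuration. Four atoms do the reacting: C3, C6, O9 and C11 make up a ring of four atoms at the transition state, and every bond on the list of changes is an edge of that ring.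

Now the second reaction. One molecule goes in, `[H]/[N:8]=[C:12](O)\[C:4](O)=[CH:7]\O`, with an open backbone of four atoms, N8, C12, C4 and C7 in that order. N8 is a nitrogen with one hydrogen, doubly bonded to C12. C12 carries a hydroxyl group and a single bond to C4. C4 carries a hydroxyl group and a double bond to C7, and C7 carries a hydroxyl group and a hydrogen. So the backbone holds two double bonds separated by one single bond, and three hydroxyl groups, one on each carbon.

C7-N8 forms, tying the two ends of the backbone to each other. The three other backbone bonds swap their character: C4-C7 drops to a single bond, C12-C4 rises to a double bond, and C12-N8 drops to a single bond. The product `O[C@@H:7]1[NH:8][C:12](O)=[C:4]1O` is a four-membered ring of N8, C12, C4 and C7. It has one carbon-carbon double bond, between C12 and C4, and each of those two carbons keeps its hydroxyl group. C7 is now a saturated ring carbon with a hydroxyl group and a hydrogen, and it is the one stereocentre, drawn with defined configuration. N8 keeps its hydrogen and now has two single bonds to ring atoms. What is new at the end is the ring itself; no atom has left and none has arrived. The four backbone atoms are also the ring of four atoms at the transition state, so here too the changing bonds all lie on one ring.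

Side by side, the two schemes share a shape of change: in each, four atoms form a ring at the transition state, and in each a carbon-carbon double bond ends as a single bond. They also part in plain ways. The first reaction forms two bonds and breaks one; the second reaction forms one, and its remaining changes are shifts of double bonds along the backbone. The atoms in play in the first reaction are three carbons and one oxygen; those in the second reaction are three carbons and one nitrogen. Much else differs as well, from the groups carried to the open chain or ring that comes out.

Counting what stands left of each arrow, the first reaction starts from two molecules, the second reaction from one; in neither is a hydrogen among the atoms whose bonds form or break. The calculation follows each drawn step across its saddle point. The first reaction's barriers are counted from the separated molecules, the second's from the minimum at the reactant end of the path; all stand at ωB97M-V/def2-TZVP on geometries from B3LYP-D3(BJ)/def2-SVP in the gas phase. Zero-point and thermal terms come from a frequency calculation at B3LYP-D3(BJ)/def2-SVP, at 298.15 K. For the first reaction, in kcal/mol: 54.7 in electronic energy, 55.3 with zero-point energy, 54.5 as an enthalpy, 67.7 as a free energy (harmonic, 1 atm), 66.2 as a free energy (low modes after Grimme, 1 M). From electronic energy to free energy, the second reaction's barrier in kcal/mol reads 54.1 (electronic energy), 53.1 (zero-point energy added), 52.7 (enthalpy), 53.9 (free energy, harmonic, 1 atm), 53.5 (free energy, low modes after Grimme, 1 M).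

The first reaction has two molecules left of its arrow and the second reaction has one. Moving the standard state from 1 atm to 1 M lowers the free-energy barrier by 1.9 kcal/mol at 298.15 K (RT ln 24.46) where two molecules become one saddle point, as in the first reaction, and leaves it as it is where one species goes in, as in the second reaction. What is left of the last step once the standard state is set aside, +0.4 in the first reaction and -0.4 kcal/mol in the second, is the low modes' treatment after Grimme.

Both reactions pass through a ring of four atoms, and for that pair the two barriers, within 1.0 kcal/mol of each other in electronic energy, lie 12.7 kcal/mol apart in free energy (low modes after Grimme, 1 M), the first reaction's the higher. One reaction stitches two molecules into an open chain, and the other closes one chain into a ring. The gap between the two barriers, the first reaction's less the second's, is +0.6 kcal/mol in electronic energy and +12.7 kcal/mol in free energy (low modes after Grimme, 1 M): a change by +12.1 kcal/mol, made up of +1.6 from zero-point energy, -0.4 from the step to enthalpy, +12.0 from the step to free energy and -1.1 kcal/mol from the last step. The largest of the four parts is that of the step to free energy; the parts of the step to free energy and of the last step have opposite signs.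

With the pair of molecules and the lone chain side by side, from enthalpy to free energy (harmonic, 1 atm) the first reaction's barrier shifts by +13.2 and the second reaction's by +1.2 kcal/mol; 12.0 kcal/mol lies between the two steps, and the higher one is the first reaction's. Here the alkene and its partner are one structure at the saddle point. Of the first reaction's step of +13.2 kcal/mol from enthalpy to free energy (harmonic, 1 atm), translation gives +10.9, rotation +5.6, the vibrations -3.3 kcal/mol. Its counterpart, the chain with three hydroxyl groups, is one molecule at the start and one structure at its saddle point. The second reaction: translation 0.0, rotation 0.0, vibrations +1.2 kcal/mol: together the step of +1.2 kcal/mol from enthalpy to free energy (harmonic, 1 atm). Seen across both schemes, translation and rotation, the motion of whole molecules, move the first reaction's barrier by +16.5 and the second reaction's by 0.0 kcal/mol: in the first reaction the vibrations give back a part of what the lost motion costs. Of our two reactions, the step from enthalpy to free energy is the higher for the reaction from two molecules, as in 100 of 100 pairs of this kind. Two molecules that move and turn freely become one structure at the saddle point; motions of whole molecules become vibrations, entropy is lost, and at 298.15 K that loss raises the free-energy barrier.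

With the four-membered ring of the second reaction and the two new bonds of the first in view, adding zero-point energy moves the second reaction's barrier by -1.0 and the first reaction's by +0.6 kcal/mol: the second reaction's step is the lower by 1.6 kcal/mol.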